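`CC[C:7]([CH:6]=[CH2:9])=[CH2:3].N#C/[CH:4]=[CH:2]/Cl`

The ring where the bonds change has six atoms, read around as C9, C6, C7, C3, C4, C2, and the transition state is exo. Four of those atoms come from the diene `CC[C:7]([CH:6]=[CH2:9])=[CH2:3]`: C9 and C3 are its methylene ends, C6 carries one hydrogen, and C7 carries the ethyl group, the chain's sole substituent. As drawn, the diene has double bonds between C9 and C6 and between C7 and C3, with a single bond between C6 and C7.

The other two ring atoms come from the alkene `N#C/[CH:4]=[CH:2]/Cl`. C2 bears the chlorine and one hydrogen, and C4 bears the cyano group and one hydrogen. The two groups are drawn trans across the double bond between C2 and C4.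

Now what happens at these atoms, all in the same step. C9-C2 forms, joining the methylene end next to C6 to the chlorine-bearing carbon. C3-C4 forms, joining the methylene end next to C7 to the cyano-bearing carbon. C9-C6, C7-C3 and C2-C4 each drop to a single bond, and C6-C7 rises to a double bond.

The product is the cyclohexene `CC[C:7]1=[CH:6][CH2:9][C@H:2](Cl)[C@@H:4](C#N)[CH2:3]1`, a ring of six carbons with one double bond. The ethyl group stays on C7, which is now an alkene carbon of the ring, and C6 keeps its hydrogen. The chlorine stays on C2 and the cyano group on C4, so these two groups sit on neighbouring ring carbons, both of them stereocentres. C9 is a ring methylene between C2 and C6. C3 is a ring methylene between C4 and C7, which puts one carbon between the cyano-bearing carbon and the ethyl-bearing carbon.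

This reaction's class has a card, which rests on 50 reactions of our own computing; each is, as drawn, a Diels-Alder reaction, and has a path that joins its two ends; all of them are computed here along the path that puts the dienophile's carbonyl, cyano or nitro group exo (away from the diene's inner carbons) and places the carbon that bears it 1,3 to the diene's substituted carbon on the new ring, and pair a 2-substituted open-chain diene with an (E)-1,2-disubstituted alkene. The level is ωB97M-V/def2-TZVP//B3LYP-D3(BJ)/def2-SVP in the gas phase, the energies are electronic, and a barrier counts from the separated molecules. On the card the middle eight tenths of the barriers run from 16.4 kcal/mol to 24.2 kcal/mol, around a median of 19.4 kcal/mol. Tried on its own members, each left out in turn, the median of the others misses the calculated barrier by 2.6 kcal/mol on the mean; 54% of these estimates lie within two kcal/mol. Left out in its turn, this reaction is given 19.3 kcal/mol. The barrier from the calculation itself is 19.7 kcal/mol. That lies inside the span of the card's middle eight tenths. At 0.4 kcal/mol too low, the estimate's miss is smaller than the card's mean error of 2.6 kcal/mol. At the saddle point, for C9-C2 eight of ten of the card's reactions have 2.07 Å to 2.18 Å, the card estimates 2.13 Å, and the calculation gives 2.15 Å; for C3-C4 eight of ten of the card's reactions have 2.26 Å to 2.47 Å, the card estimates 2.38 Å, and the calculation gives 2.41 Å. The saddle point is early, judged by how far the bond changes have come.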